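To the forecaster, the first thing to weigh in these structures was a methoxy group on an inner carbon of one molecule and a formyl group on the alkene of the other. Drawn in full, with labels on the reacting atoms, the step is `CO[C:9]([CH:2]=[CH2:5])=[CH2:8].C/[CH:3]=[CH:1]/C=O>>CO[C:9]1=[CH:2][CH2:5][C@@H:3](C)[C@H:1](C=O)[CH2:8]1`. The step drawn here, read from left to right, is a Diels-Alder reaction. Partner A is `[CH2:5]=[CH:2][C:9](=[CH2:8])OC`, which bears C2, C5, C8 and C9, and partner B is `C/[CH:3]=[CH:1]/C=O`, which bears C1 and C3. In partner A, C9 carries the methoxy group and is joined to C2 and C8, with C2 and C5 forming the other double bond. In partner B, C1 carries the formyl group and C3 carries the methyl group. Two new bonds close the ring: C5-C3 forms and C8-C1 forms. The product is a six-membered ring in which C2-C9 rises to a double bond, C5-C2 drops to a single bond, C9-C8 drops to a single bond and C3-C1 drops to a single bond.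

The forecaster reasoned that the methoxy group would push electron density onto C8 and make it the more nucleophilic end. It reasoned that the formyl group would pull density from the alkene and leave C3 the more electrophilic end. The forecaster inferred that this path would keep those two ends apart, since C8 would meet C1 and C5 would meet C3. That mismatch should raise the barrier above what the better-matched pairing would need. The pull on C3 should shorten C5-C3, while the push from C8 should shorten C8-C1. The forecaster expected these two tendencies to cancel in part. It expected a central transition state with forming bonds of fairly similar length, and C5-C3 should be somewhat the shorter of the two because of the electron-poor C3.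

The calculation locates a saddle point with a single imaginary frequency of 510i cm-1. The path runs in one stage. Unless something else is named, barriers are counted from the separated molecules and given in electronic energy, in the gas phase, at ωB97M-V/def2-TZVP//B3LYP-D3(BJ)/def2-SVP. What does it cost to bring each molecule into its shape at the saddle point? The answer is an electronic distortion energy of partner A of 20.4 kcal/mol at B3LYP-D3(BJ)/def2-SVP in the gas phase and an electronic distortion energy of partner B of 14.9 kcal/mol at B3LYP-D3(BJ)/def2-SVP in the gas phase. Against this stands an electronic interaction energy of -20.3 kcal/mol between the two distorted partners at the transition state at B3LYP-D3(BJ)/def2-SVP in the gas phase. The 20.4 kcal/mol of electronic energy to distort partner A, the 14.9 kcal/mol of electronic energy to distort partner B and the electronic interaction energy of -20.3 kcal/mol between them add up to the barrier of 15.0 kcal/mol in electronic energy above the separated molecules at B3LYP-D3(BJ)/def2-SVP in the gas phase. The step carries a barrier of 22.3 kcal/mol at ωB97M-V/def2-TZVP//B3LYP-D3(BJ)/def2-SVP in the gas phase, in electronic energy, above the separated molecules, and the blind forecast of 21.5 kcal/mol for the barrier in electronic energy above the separated molecules at ωB97M-V/def2-TZVP//B3LYP-D3(BJ)/def2-SVP in the gas phase proved 0.8 kcal/mol too low, which counts as a hit. Across the whole step the calculation gives a reaction energy of -42.4 kcal/mol at ωB97M-V/def2-TZVP//B3LYP-D3(BJ)/def2-SVP in the gas phase, in electronic energy, between the separate, relaxed molecules of the two sides.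

Now the geometry of the two new bonds. The optimised structure has C5-C3 at 2.01 Å at the transition state; the forecast of 2.22 Å for C5-C3 proved 0.21 Å too long. The second contact stands at C8-C1 at 2.49 Å. The forecast of 2.32 Å for C8-C1 proved 0.17 Å too short. Both end up in the product with C5-C3 at 1.55 Å at the product end of the path and C8-C1 at 1.55 Å.

Which way does charge run between the two molecules? The frontier orbitals offer a starting point: the gap from the HOMO of partner B to the LUMO of partner A at B3LYP-D3(BJ)/def2-SVP, 6.2 eV, is larger than the gap from the HOMO of partner A to the LUMO of partner B at B3LYP-D3(BJ)/def2-SVP, 4.3 eV. By bond order is meant the Wiberg bond order in the IAO basis, by charge the IAO charge, at B3LYP-D3(BJ)/def2-SVP. In these terms, partner A has given up 0.11 e of charge at the transition state, and partner B has taken up 0.11 e of charge at the transition state.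

The bonds themselves come next. The saddle point shows a bond order of 0.49 for C5-C3 at the transition state and a bond order of 0.26 for C8-C1. C5-C3 is further along than C8-C1 at the transition state. Within partner A stand a bond order of 1.31 for C2-C9 at the transition state, a bond order of 1.42 for C5-C2 and a bond order of 1.48 for C9-C8. Partner B has a bond order of 1.37 for C3-C1. The motion across the saddle point tells the same kind of thing from the vibration: C5-C3 makes up 78% of the stretching of the two forming bonds in the imaginary mode, and C8-C1 makes up 22% of the stretching of the two forming bonds in the imaginary mode. Along the path C5-C3 changes before C8-C1. How far has each bond come? C5-C3 has covered 50% of the way to its product bond order at the transition state, and C8-C1 has covered 27% of the way to its product bond order. On average the two forming bonds stand at 39% of their change in bond order. The blind forecast that the transition state would be central does not hold: this is an early transition state.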